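At the reactant end of the path stand two separate molecules, and no new bond joins them yet. The reaction as drawn is `C=CC[N+:1](=[CH2:4])[O-:3].C1CC([CH:9]=[CH2:7])C1>>C=CC[N:1]1[CH2:4][CH2:7][C@H:9](C2CCC2)[O:3]1`. As drawn, from left to right, this step is a 1,3-dipolar cycloaddition of a nitrone to an alkene. In the nitrone, the methylene carbon C4 is doubly bonded to N1, and N1 is singly bonded to O3. N1 carries a formal positive charge and the allyl group, while O3 carries a formal negative charge. In the alkene, the terminal methylene carbon C7 is doubly bonded to C9, and C9 bears the cyclobutyl group, a four-membered ring of carbon atoms. Comparing the two sides of the arrow shows what has to change. Two bonds form: C4-C7 joins the two methylene carbons, and O3-C9 joins the oxygen to the substituted alkene carbon. C4-N1 drops to a single bond, and C7-C9 drops to a single bond. The product as drawn carries a five-membered ring made of three carbons, one nitrogen and one oxygen, with the nitrogen and oxygen adjacent. N1 keeps the allyl group and C9 keeps the cyclobutyl group, and the double bond of the allyl group stays as drawn.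

Following these bonds along the path takes two conventions. Bond orders are Wiberg bond orders in the IAO basis. Unless the sentence names something else, read every energy as electronic energy at B3LYP-D3(BJ)/def2-SVP in the gas phase and every barrier as measured from the complex of the two partners. The transition state computed for this step is the endo one; the exo one lies lower in energy. The atoms to look at are C4 and C7, then O3 and C9: the point at 2% of the stretch of the path in which the bonds change has an electronic energy at B3LYP-D3(BJ)/def2-SVP in the gas phase of 4.5 kcal/mol above the complex of the two partners, with 2.80 Å for C4-C7 (bond order 0.05), 2.61 Å for O3-C9 (0.05). The path has a single stage.

Where does the transition state lie? The transition state lies at 49% of the stretch of the path in which the bonds change. How high is the barrier? The climb comes out as a barrier of 13.3 kcal/mol above the complex of the two partners, in electronic energy at B3LYP-D3(BJ)/def2-SVP in the gas phase. Beside it stands a barrier of 16.6 kcal/mol above the complex of the two partners, in electronic energy at ωB97M-V/def2-TZVP//B3LYP-D3(BJ)/def2-SVP in the gas phase. How far have the two forming bonds come at the transition state? At the transition state the two forming bonds stand, on average, at 37% of their change in bond order; under 40% counts as early and over 60% as late, so it is early; the per cent of the stretch measures something else, the place on the way.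

The bonds to look at on the product side of the transition state are again C4-C7 and O3-C9: the point at 98% of the stretch of the path in which the bonds change has an electronic energy at B3LYP-D3(BJ)/def2-SVP in the gas phase of 18.2 kcal/mol below the complex of the two partners, with 1.57 Å for C4-C7 (bond order 0.97), 1.61 Å for O3-C9 (0.84). From the point at 98% of that stretch the energy has 7.7 kcal/mol yet to fall to the minimum at the product end of the path. For the whole step the calculation gives a reaction energy of -25.9 kcal/mol between the minima at the two ends of the path, in electronic energy at B3LYP-D3(BJ)/def2-SVP in the gas phase.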